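In `c1cc(C2CCC2)[n:7][c:9]([N:6]=[N+:4]=[N-:5])c1>>c1cc(C2CCC2)[n:7]2[n:5][n:4][n:6][c:9]2c1` one bond has to be made, N7-N5, none has to be broken, and the bonds C9-N6, N6-N4 and N4-N5 stay in place while their orders change. As drawn, from left to right, this step is an azide-tetrazole ring closure. The reactant is built on a pyridine ring of five carbons and the nitrogen N7. Its two substituents stand on the two carbons that flank N7: C9 bears the azide group, and the other flanking carbon bears a cyclobutyl group, a saturated ring of four carbons. The three remaining ring carbons each bear a hydrogen, and N7 itself bears no substituent. The azide group is an unbranched chain of three nitrogens. N6 is bonded to C9, N4 stands in the middle with a formal positive charge, and N5 stands at the free end with a formal negative charge. As drawn, C9-N6 is a single bond and N4-N5 is a double bond. The two atoms that have to meet, N7 and N5, are linked through C9, N6 and N4. In the product the new bond N7-N5 closes a five-membered ring of four nitrogens and one carbon, made up of N7, N5, N4, N6 and C9, and this ring shares N7 and C9 with the six-membered ring. N7 now bears three bonds, N5 is bonded to both N7 and N4, and the structure as drawn carries no formal charges. The geometries come from B3LYP-D3(BJ)/def2-SVP; the barriers, electronic energies in the gas phase, count from the reactant at its lowest located minimum. Between B3LYP/def2-SVP and B3LYP-D3(BJ)/def2-SVP this step's barrier moves by -1.3 kcal/mol: from 21.0 kcal/mol to 19.7 kcal/mol. Over 355 steps of the class, computed alike, that change has a median of -0.6 kcal/mol; its middle eight tenths run from -1.0 kcal/mol to -0.5 kcal/mol: this step lies under the lower end of that span. What to allow for on a next step of this class computed alike: 0.4 kcal/mol around the barrier at B3LYP/def2-SVP with the class's median added, as in eight of ten or more of these steps. Held against this step: the sum, 20.4 kcal/mol, lies 0.7 kcal/mol from the barrier at B3LYP-D3(BJ)/def2-SVP, 19.7 kcal/mol: outside the allowance.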